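Notes for later, worked forward from the drawing. Bonds to make in `C/[N:8]=[N+:4](\C)[N-:2]C(=O)C(F)(F)F.CO/[CH:6]=[CH:3]/C>>CO[C@H:6]1[N:8](C)[N:4](C)[N:2](C(=O)C(F)(F)F)[C@@H:3]1C`: N8-C6 and N2-C3. Besides those, N8-N4 drops to a single bond and C6-C3 drops to a single bond. Nothing is drawn as breaking outright, so every atom keeps the neighbours it starts with.

The step drawn here, read from left to right, is a 1,3-dipolar cycloaddition of an azimine to an alkene.

Now the two partners. In `C/[N:8]=[N+:4](\C)[N-:2]C(=O)C(F)(F)F` the nitrogen chain runs N8, N4, N2. N8 carries a methyl group and is doubly bonded to N4; N4 carries the other methyl group and the formal plus charge; N2 carries the formal minus charge and the trifluoroacetyl group. In `CO/[CH:6]=[CH:3]/C` the double bond is C6-C3, with the methoxy group on C6 and a methyl group on C3.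

The new bonds tie the ends of the chain to the alkene carbons, N8 to C6 and N2 to C3, so N4 ends up with three single bonds and no formal charge in `CO[C@@H:6]1[C@@H:3](C)[N:2](C(=O)C(F)(F)F)[N:4](C)[N:8]1C`. That product holds a five-membered ring of three nitrogens and two carbons. Going round it: C6, N8, N4, N2, C3, and back to C6. The methoxy group stays on C6, the methyl groups stay on N8, N4 and C3, and the trifluoroacetyl group stays on N2. In the calculation the transition state has the exo shape. Endo and exo go by the alkene's methyl group here, and not by its ether group.

For the energies, barriers are counted from the complex of the two partners; unless something else is named they are given in electronic energy, in the gas phase, at B3LYP-D3(BJ)/def2-SVP. For the bonds, bond orders are Wiberg bond orders in the IAO basis.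

The two distances to watch are N8-C6 and N2-C3, and in the calculation at 25% of the stretch of the path in which the bonds change the electronic energy at B3LYP-D3(BJ)/def2-SVP in the gas phase is 11.0 kcal/mol above the complex of the two partners, with N8-C6 at 2.37 Å (bond order 0.15), N2-C3 at 2.38 Å (0.12).

Where does the transition state lie? The transition state comes at 54% of the stretch of the path in which the bonds change. Judged by how far the bond changes have come, the transition state is central.

How high does it stand? The calculation gives a 17.5 kcal/mol barrier in electronic energy above the complex of the two partners at B3LYP-D3(BJ)/def2-SVP in the gas phase. Beside it stands a 23.0 kcal/mol barrier in electronic energy above the complex of the two partners at ωB97M-V/def2-TZVP//B3LYP-D3(BJ)/def2-SVP in the gas phase. The path has a single stage.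

What do N8-C6 and N2-C3 look like beyond the barrier? At 97% of the stretch of the path in which the bonds change the electronic energy at B3LYP-D3(BJ)/def2-SVP in the gas phase is 14.2 kcal/mol below the complex of the two partners, with N8-C6 at 1.48 Å (bond order 0.97), N2-C3 at 1.64 Å (0.87). The point at 97% of that stretch is not the path's end: its energy stands 13.9 kcal/mol above the minimum at the product end of the path. For the whole step the calculation finds a -28.1 kcal/mol reaction energy in electronic energy between the minima at the two ends of the path at B3LYP-D3(BJ)/def2-SVP in the gas phase.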